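Question: how high is the barrier when the phthalimide oxyl takes a hydrogen from the oxygen-containing ring of the substrate, and what lengths do the changing bonds have at the saddle point?

The structures as drawn are `c1nc(c2c(cn([C@@H]3O[C@@H]([C@H]([CH2:9]3)O)CO)c2n1)-c1cccs1)N.c12ccccc2C([N:8](C1=O)[O:1])=O>>[C@H]1([C@@H](CO)O[C@H]([CH:9]1)n1c2ncnc(N)c2c(-c2cccs2)c1)O.[OH:1][N:8]1C(c2c(C1=O)cccc2)=O`. In the substrate, C9 is the ring methylene carbon bearing H9. One neighbour of C9 carries the hydroxyl group; the other carries the ring oxygen and the nitrogen of the heterocycle. In the phthalimide oxyl, O1 sits on N8 and bears the unpaired electron. The C9-H9 bond breaks and the H9-O1 bond forms. In the products, the former H9 is bonded to O1 and C9 bears the unpaired electron.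

In kind, the step is a hydrogen atom transfer to the phthalimide N-oxyl radical.

The forecaster was given the structures, the changing bonds, the method and the questions, but no number. The forecaster reasoned that a radical at C9 would gain no real stabilisation from its neighbours. The forecaster thought that electron-withdrawing groups on the adjacent carbons would make this hydrogen a poor partner for an electrophilic oxygen radical. It reasoned that the new oxygen-hydrogen bond would be weaker than the carbon-hydrogen bond being broken. The step should then cost energy, and the barrier should exceed that cost. The forecaster expected polar effects to help only a little. It judged that contacts between the partners lost at the saddle point would add slightly to the barrier. A transfer that costs energy should have a late transition state. The forecaster expected C9-H9 to be well stretched from its normal length. It expected H9-O1 to be longer than a finished hydroxyl bond by a good margin.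

Barriers are counted from the complex of both partners, as gas-phase electronic energy. The source of the energies and structures is OrbMol v2, which is a neural network potential. The potential approximates ωB97M-V with def2-TZVPD. A small network taught on related steps at the potential's target DFT level corrected the electronic energies.

The climb comes out as a 30.0 kcal/mol barrier. The blind guess of 18.0 kcal/mol for the barrier lay 12.0 kcal/mol too low. Next comes a reaction energy of 18.9 kcal/mol from one end of the path to the other, with the products together as one complex. The start is one located arrangement of the partners, in one conformer, which need not be the lowest.

Now the geometry. The bond from the nitrogen to the reacting oxygen appears with N8-O1 measuring 1.25 Å at the path's reactant end, N8-O1 measuring 1.33 Å in the transition state and N8-O1 measuring 1.37 Å at the path's end.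

For the breaking bond, the reactant shows C9-H9 of length 1.09 Å at the start of the path and the saddle point shows C9-H9 of length 1.37 Å in the transition state. The guess of 1.31 Å for C9-H9 ended up 0.06 Å too short.

For the forming bond, the product shows H9-O1 of length 0.97 Å at the end of the path and the saddle point shows H9-O1 at 1.16 Å at the saddle point. The guess of 1.20 Å for H9-O1 ended up 0.04 Å too long. Zero-point energy is not part of the electronic energies, while a hydrogen moves in this step. A hydrogen bond that is not drawn joins a hydroxyl hydrogen of the substrate that stays on its atom to a carbonyl oxygen of the phthalimide oxyl (two bonds from N8) at the saddle point.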